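`C[CH:1]=[N+:8]=[N-:2].c1coc([C:3]#[CH:6])n1>>C[C@H:1]1[N:8]=[N:2][C:3](c2ncco2)=[CH:6]1`

`COC(=O)[CH:1]=[N+:8]=[N-:2].c1coc([C:3]#[CH:6])n1>>COC(=O)[C@H:1]1[N:8]=[N:2][C:3](c2ncco2)=[CH:6]1`

Taken from left to right as drawn, the one reaction is a 1,3-dipolar cycloaddition of a diazo compound to an alkyne and so is the other.

One group is all that separates the two: on C1 the methyl member carries a methyl group and the methoxycarbonyl member a methoxycarbonyl group, an ester group joined to C1 through its carbonyl carbon. Left-hand side, each time: two molecules. One is the diazo compound, with the chain C1, N8, N2, a formal plus on N8 and a formal minus on N2. The other is the same alkyne in both members, with the triple bond C6-C3 and an oxazole ring on C3. Right-hand side, each time: one molecule, a five-membered ring of C1, N8, N2, C3 and C6. Now the bookkeeping, which goes for both members. Two bonds are new, C1-C6 and N2-C3, and they close the ring. C1-N8, double on the left, drops to a single bond. C6-C3, triple on the left, is a double bond on the right. The formal charges on N8 and N2 are gone. Note for later: the changed group sits right on C1, an atom whose bonds change, at the end of the diazo chain on the left-hand side and on the ring carbon bonded to N8 and C6 on the right-hand side.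

Reaction energies are ranked with their signs, the more negative being the lower, and not ranked at 1.0 kcal/mol or less apart; the level B3LYP-D3(BJ)/def2-SVP and electronic energy are common to the four reaction energies; either member's reaction energy is a difference between the separate, relaxed molecules of the two sides: right-hand side less left-hand side; the structures of reactants and products were optimised once, in the gas phase, and both media use them. In the gas phase the reaction energy of the methyl member is -58.5 kcal/mol and that of the methoxycarbonyl member -47.4 kcal/mol, so that the methyl member lies 11.1 kcal/mol lower. For the reaction energy in a conductor-like polarizable continuum model of acetonitrile the calculation returns -59.5 kcal/mol for the methyl member and -47.7 kcal/mol for the methoxycarbonyl member; the difference comes to 11.8 kcal/mol, and the lower value belongs to the methyl member. The difference, the methoxycarbonyl member's reaction energy less the methyl member's, is itself a reaction energy: that of a formal exchange, the methoxycarbonyl member's reaction run forwards and the methyl member's run backwards. From the gas phase to the conductor-like model of acetonitrile, -1.0 kcal/mol is the shift of the methyl member's reaction energy and -0.3 kcal/mol that of the methoxycarbonyl member's; the difference was +11.1 kcal/mol and becomes +11.8 kcal/mol: a change of 0.7 kcal/mol. The count for this class covers 329 pairs built from 315 reactions: this change of medium shifts a reaction energy by 1.0 kcal/mol and the difference within a pair by 0.6 kcal/mol, median sizes; in eight pairs out of ten the difference changes by at most 1.6 kcal/mol; a lower member is named in the gas phase in 261 pairs; in the conductor-like model of acetonitrile that member stays lower in 227, gives way in none, and the call is too close in 34; this pair was itself counted. Given a further pair from this class, take the difference as it stands in the gas phase and use that value in the conductor-like model of acetonitrile: eight pairs out of ten stay within 1.6 kcal/mol; in 227 of the 261 ranked pairs the lower member stays the same; the 0.6 kcal/mol of a difference compares with 1.0 kcal/mol for a reaction energy on its own: larger, though not double; agreement between the two settings is counted; the accuracy of the continuum model is a separate matter. Held against that rule, this pair's difference changes by 0.7 kcal/mol, within the rule's 1.6 kcal/mol; the methyl member stays the lower member, in the gas phase and in the conductor-like model of acetonitrile.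

How often such an estimate holds was counted on some computed cases of the class; for further cases it may hold less often.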